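I begin with what the forecaster could see. It saw the drawn structures, the list of bonds that change, the method and the medium. It saw no number from any calculation.

Here is the step: `C[CH-:7]/[NH+:1]=[C:8](/N)[C@:6]1(C)O[CH2:2]1>>C[CH:7]1[NH:1][C:8](N)=[C:6](C)O[CH2:2]1`. I read it off the drawing. The reactant `C[CH-:7]/[NH+:1]=[C:8](/N)[C@@:6]1(C)[CH2:2]O1` carries a formal negative charge on C7 and a formal positive charge on N1. C7 is bonded to N1, N1 is double-bonded to C8, and C8 is bonded to C6. C6 and C2 sit with one oxygen in a three-membered ring. In the product `C[C:6]1=[C:8](N)[NH:1][CH:7](C)[CH2:2]O1` there are no formal charges. C7-C2 forms. C2-C6 breaks. The oxygen keeps both of its carbons, so the small ring is gone and a six-membered ring stands in its place. The reacting atoms C7, N1, C8, C6 and C2 make a ring of five at the saddle point.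

Now the forecast. The forecaster reasoned that the reactant, with its separated charges in the gas phase, would be high in energy. It reasoned that cancelling the charges and opening the small ring should pull the step toward the product. The forecaster thought that the electron pair left on C6 would go into C8 and quench the charge on N1. The forecaster pictured C7 pushing in on C2 from the side opposite the breaking bond, in a compact arrangement that should need little reorganisation, but this was mistaken: the short tether through N1 and C8 to C6 keeps C7 from reaching that side. The forecaster concluded that the barrier should be modest. It expected C7-C2 to be still long at the transition state and C2-C6 to be stretched. The forecaster judged that making and breaking would be comparably advanced, so that the transition state should be central.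

I turn to the calculation, geometry first. The saddle point shows lengths of 2.67 Å for C7-C2 and 1.88 Å for C2-C6 at the transition state. To go further I need a convention: by bond order is meant the Wiberg bond order in the IAO basis, by charge the IAO charge, at B3LYP-D3(BJ)/def2-SVP on the data set's geometries. On how much each bond has changed: C7-C2 has made 31% of its change in bond order at the transition state, and C2-C6 has made 47% of its change in bond order. The average I write down too: the two forming and breaking bonds have made 39% of their change in bond order on average. The calculation also gives a C7-N1 bond order of 1.27 and a C8-C6 bond order of 1.32.

Next, the energies. One convention for them: energies are given in electronic energy at B3LYP-D3/TZVP in the gas phase, unless something else is named, and a barrier is counted from the reactant as the data set optimised it on its own. Bond orders and charges are ours, at B3LYP-D3(BJ)/def2-SVP on the geometries of the RGD1 data set; the energies are that set's own, at B3LYP-D3/TZVP; the set assigned the saddle point to this reaction with a trained classifier, and it reports no path followed from it at a DFT level. The calculation gives a barrier of 36.4 kcal/mol in electronic energy at B3LYP-D3/TZVP in the gas phase (above the reactant as the data set optimised it on its own). For the two sides it gives a reaction energy of -54.7 kcal/mol in electronic energy at B3LYP-D3/TZVP in the gas phase (between the molecules of the two sides, each as the data set optimised it on its own). For the way back it gives a reverse barrier of 91.1 kcal/mol in electronic energy at B3LYP-D3/TZVP in the gas phase (above the product as the data set optimised it on its own).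

Now the verdicts, one at a time. On the barrier: the blind forecast of 14.0 kcal/mol for the barrier in electronic energy at B3LYP-D3/TZVP in the gas phase (above the reactant as the data set optimised it on its own) came out 22.4 kcal/mol too low. On the forming bond: the blind forecast of 2.28 Å for C7-C2 at the transition state came out 0.39 Å too short. On the breaking bond: the forecast of 2.02 Å for C2-C6 came out 0.14 Å too long, which counts as a hit. On the position of the saddle point: the blind forecast that the transition state would be central does not hold: the transition state is early.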